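`[C@H]12SC[C@@H](C(=C(C(=O)OC)[S:3][CH2:5]2)C(c2ccc(cc2)Cl)=O)N1Cc1ccc(OC)cc1.c12c(C([N:8]([O:7])C2=O)=O)cccc1`

Student: How high is the barrier of this step, and what lengths do C5-H5 and H5-O7 have at the transition state: `[C@H]12SC[C@@H](C(=C(C(=O)OC)[S:3][CH2:5]2)C(c2ccc(cc2)Cl)=O)N1Cc1ccc(OC)cc1.c12c(C([N:8]([O:7])C2=O)=O)cccc1>>C(C1=C(C(=O)OC)[S:3][CH:5][C@@H]2N([C@H]1CS2)Cc1ccc(cc1)OC)(=O)c1ccc(Cl)cc1.[OH:7][N:8]1C(=O)c2c(C1=O)cccc2`?

Tutor: The forecaster thought that the oxyl radical would be stabilised by its nitrogen and the flanking carbonyl groups, so the new bond to O7 would be fairly weak for its type, but it was mistaken about the carbonyls, which destabilise the radical and strengthen that bond. Read left to right, the step is a hydrogen atom transfer to the phthalimide N-oxyl radical. The forecaster saw the structures, the bonds that change, the method and what was asked, and no number.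

It reasoned that the lone pair of S3 should weaken C5-H5 through a three-electron interaction. The forecaster reasoned that this support would be reduced, since that lone pair should be partly committed to the alkene bearing the ester and aroyl groups. It thought that the bicyclic frame would limit how well the new radical orbital could align with the lone pair. It also thought that the neighbouring bridgehead carbon would add an inductive pull. The forecaster concluded that the transfer should be uphill. An uphill transfer, it reasoned, should have a somewhat late transition state. H5 would then sit slightly past the midpoint between C5 and O7. The forecaster expected a clear stretch in C5-H5 and expected H5-O7 to be the shorter of the two distances. For the barrier, it reasoned that lost stretching zero-point energy would reduce the electronic climb. It expected the tightening into an ordered transition state to add back a similar or slightly larger amount in free energy.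

Now to the calculation. The neural network potential OrbMol v2 yielded energies and coordinates. The potential approximates ωB97M-V with def2-TZVPD. Electronic energies were corrected by a small network taught on related steps at the potential's target DFT level. Energies are gas-phase free energy (low modes after Grimme, 1 atm and 298 K), measured from the complex of the two partners.

How high is the climb, then? The calculation gives the step a 21.1 kcal/mol barrier. The blind forecast of 16.0 kcal/mol for the barrier ended up 5.1 kcal/mol too low. The barrier counts from one conformer and arrangement of the partners, and a lower one may exist.

Next come the bonds around the transferring hydrogen. On the sulfur side of the radical carbon, the optimised structures have C5-S3 of length 1.81 Å at the reactant end of the path, C5-S3 measuring 1.75 Å at the saddle and C5-S3 measuring 1.71 Å at the path's end. On the oxyl, the computed structures have an N8-O7 distance of 1.25 Å at the reactant end, N8-O7 measuring 1.32 Å at the saddle and N8-O7 measuring 1.36 Å in the path's last minimum.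

Now the bond that breaks. The two structures to compare show C5-H5 at 1.09 Å at the reactant end and C5-H5 measuring 1.32 Å at the saddle. On this bond, the forecast of 1.33 Å for C5-H5 proved 0.01 Å too long.

The bond that forms remains. Here the computation yields H5-O7 measuring 1.22 Å at the saddle point and H5-O7 measuring 1.00 Å at the end of the path. The blind guess of 1.21 Å for H5-O7 at the saddle lay 0.01 Å too short. The drawing leaves out a hydrogen bond from the former H5 to a nitrogen (two bonds from C5), present at the end. Thermal terms come from the potential without the correction.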